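As drawn, the step runs `CCC[C@H:9]([CH2:7][CH:4]=[CH2:1])[CH:2]=[CH2:8]>>CCC/[CH:9]=[CH:2]\[CH2:8][CH2:1][CH:4]=[CH2:7]`. As drawn, from left to right, this step is a Cope rearrangement.

The reactant is an open-chain hydrocarbon of nine carbons, with one stereocentre at C9. That carbon bears four different things: a hydrogen, a propyl group, a vinyl group through C2, and an allyl group through C7. The six atoms that react lie in one chain, C1, C4, C7, C9, C2, C8, with a double bond at each end of it. C1 and C8 are bare methylene ends. C4 and C2 each carry one hydrogen, and C7 is a plain methylene group. The propyl group is the one substituent on this chain, and it stands directly on the reacting atom C9. The molecule has no heteroatom and no formal charge.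

One bond forms and one breaks. The new bond C1-C8 joins the two methylene ends, and C7-C9 breaks. C1-C4 drops to a single bond, as does C2-C8. C4-C7 rises to a double bond, as does C9-C2. At the saddle point the six reacting atoms form a ring, with the shape of a chair.

The product is again an open chain of nine carbons. C9 has stopped being a stereocentre: it is now a double-bond carbon bearing the propyl group and one hydrogen. C7 is the new methylene end of a terminal double bond. The new internal double bond is drawn cis, with the propyl group on C9 and C8 on C2 standing on the same side.

Gas phase, electronic energies, barriers from the reactant at its lowest located minimum; the geometries come from B3LYP-D3(BJ)/def2-SVP. At B3LYP-D3(BJ)/def2-SVP this step's barrier is 32.4 kcal/mol, at ωB97M-V/def2-TZVP 38.6 kcal/mol: a move by +6.2 kcal/mol. Of its class 506 steps are computed alike: for them that move has a median of +7.2 kcal/mol, and eight of ten lie between +5.5 kcal/mol and +9.3 kcal/mol: this step lies inside that span. A next step of this class computed alike: its barrier at B3LYP-D3(BJ)/def2-SVP plus the class's median, give or take 2.1 kcal/mol, is what to expect at ωB97M-V/def2-TZVP: it held in eight of ten or more of these steps. For this step the sum is 39.6 kcal/mol and the barrier at ωB97M-V/def2-TZVP 38.6 kcal/mol: 1.0 kcal/mol apart, within the allowance.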